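In `CCCc1ccc[n:6][c:9]1[N:1]=[N+:5]=[N-:3]` the azide group sits on C9, which is bonded to the ring nitrogen N6, and a propyl group sits on the ring carbon next to C9, on the side away from N6. The step as drawn is `CCCc1ccc[n:6][c:9]1[N:1]=[N+:5]=[N-:3]>>CCCc1ccc[n:6]2[c:9]1[n:1][n:5][n:3]2`. The step drawn here, read from left to right, is an azide-tetrazole ring closure. The new bond N6-N3 forms, and N3 is the terminal nitrogen of the azide. The product `CCCc1cccn2nnnc12` has a five-membered ring fused to the six-membered ring.

From the structures alone, one would expect the azide to have to bend and turn toward N6. The cost should lie in that bending and in the partial loss of the azide's delocalization. That cost should be offset by the stabilization of the emerging ring. The forecaster judged that the propyl group should have little electronic influence. It reasoned that the propyl group should mildly help the closing conformation. The forecaster expected a barrier a little under that of the unsubstituted case. For the end of the step, the forecaster reasoned that the new bond and the stabilization of the bicyclic system would nearly balance the lost delocalization of the azide. It expected the fused product to lie somewhat below the azide.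

How high is the barrier, and in which kind of energy is it quoted? In what follows, the level is ωB97M-V/def2-TZVP//B3LYP-D3(BJ)/def2-SVP in the gas phase and the energies are given in electronic energy, unless something else is named; a barrier is counted from the reactant at its lowest located minimum. For this saddle point the calculation finds a barrier in electronic energy above the reactant at its lowest located minimum at ωB97M-V/def2-TZVP//B3LYP-D3(BJ)/def2-SVP in the gas phase that comes to 19.8 kcal/mol. The blind forecast of 23.0 kcal/mol for the barrier in electronic energy above the reactant at its lowest located minimum at ωB97M-V/def2-TZVP//B3LYP-D3(BJ)/def2-SVP in the gas phase lies 3.2 kcal/mol over the calculated value.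

The same saddle point can be quoted in other kinds of energy. Zero-point energy comes in with a barrier in electronic energy with zero-point energy above the reactant at its lowest located minimum at ωB97M-V/def2-TZVP//B3LYP-D3(BJ)/def2-SVP in the gas phase that comes to 19.4 kcal/mol. Enthalpy is next, with a barrier in enthalpy above the reactant at its lowest located minimum at ωB97M-V/def2-TZVP//B3LYP-D3(BJ)/def2-SVP in the gas phase that comes to 18.8 kcal/mol. The free energy then appears as a barrier in free energy (harmonic, 1 atm) above the reactant at its lowest located minimum at ωB97M-V/def2-TZVP//B3LYP-D3(BJ)/def2-SVP in the gas phase that comes to 20.2 kcal/mol. Treating the low modes differently gives a barrier in free energy (low modes after Grimme, 1 atm) above the reactant at its lowest located minimum at ωB97M-V/def2-TZVP//B3LYP-D3(BJ)/def2-SVP in the gas phase that comes to 20.1 kcal/mol. For a dissolved species, the standard state is the reference concentration to which its free energy refers. Changing that reference gives a barrier in free energy (harmonic, 1 M) above the reactant at its lowest located minimum at ωB97M-V/def2-TZVP//B3LYP-D3(BJ)/def2-SVP in the gas phase that comes to 20.2 kcal/mol. The corresponding figure with the treated low modes is a barrier in free energy (low modes after Grimme, 1 M) above the reactant at its lowest located minimum at ωB97M-V/def2-TZVP//B3LYP-D3(BJ)/def2-SVP in the gas phase that comes to 20.1 kcal/mol.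

The geometries can also stay fixed while the method of the single-point energy varies. With the saddle point and the minima on both sides kept as optimised at B3LYP-D3(BJ)/def2-SVP, the barrier in electronic energy above the reactant at its lowest located minimum in the gas phase comes to 19.9 kcal/mol at B3LYP-D3(BJ)/def2-SVP, 22.2 kcal/mol at M06-2X/6-311+G(d,p), 23.2 kcal/mol at M06-2X/def2-TZVP, 20.6 kcal/mol at ωB97X-D/6-311+G(d,p) and 19.8 kcal/mol at ωB97M-V/def2-TZVP. Measured against the geometry's own level, in electronic energy in the gas phase, the change from B3LYP-D3(BJ)/def2-SVP to M06-2X/6-311+G(d,p)//B3LYP-D3(BJ)/def2-SVP raises the barrier, counted from the reactant at its lowest located minimum, by 2.3 kcal/mol. In electronic energy in the gas phase, the change from B3LYP-D3(BJ)/def2-SVP to M06-2X/def2-TZVP//B3LYP-D3(BJ)/def2-SVP raises the barrier, counted from the reactant at its lowest located minimum, by 3.3 kcal/mol. In electronic energy in the gas phase, the change from B3LYP-D3(BJ)/def2-SVP to ωB97X-D/6-311+G(d,p)//B3LYP-D3(BJ)/def2-SVP moves the barrier, counted from the reactant at its lowest located minimum, by 0.7 kcal/mol, which counts as about the same.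

The step ends at the fused product. The closure has a reaction energy in electronic energy between the minima at the two ends of the path at ωB97M-V/def2-TZVP//B3LYP-D3(BJ)/def2-SVP in the gas phase that comes to -6.0 kcal/mol. The same pair of minima shows a reaction energy in electronic energy between the minima at the two ends of the path at B3LYP-D3(BJ)/def2-SVP in the gas phase that comes to -0.2 kcal/mol. The two sides also have a reaction energy in electronic energy between the separate, relaxed molecules of the two sides at ωB97M-V/def2-TZVP//B3LYP-D3(BJ)/def2-SVP in the gas phase that comes to -6.2 kcal/mol. The blind forecast of -5.0 kcal/mol for the reaction energy in electronic energy between the separate, relaxed molecules of the two sides at ωB97M-V/def2-TZVP//B3LYP-D3(BJ)/def2-SVP in the gas phase lies 1.2 kcal/mol over the calculated value and counts as a hit.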